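The 3-pyridyl member: `C[C:1](=[O:5])[C:2](c1cccnc1)=[C:8]=[O:10].CO[C:7]#[CH:9]>>CO[c:7]1[c:8](=[O:10])[c:2](-c2cccnc2)[c:1](C)[o:5][cH:9]1`

The dimethoxymethyl member: `COC(OC)[C:2](=[C:8]=[O:10])[C:1](C)=[O:5].CO[C:7]#[CH:9]>>COC(OC)[c:2]1[c:8](=[O:10])[c:7](OC)[cH:9][o:5][c:1]1C`

One class holds both reactions shown: taken from left to right as drawn, either one is a [4+2] cycloaddition of an alpha-oxoketene with an alkyne to a 4H-pyran-4-one.

Same in both, on the left-hand side: methoxyacetylene, with the methoxy group on C7 and the hydrogen on C9, plus a ketene. In the ketene, C8 is double-bonded to O10 and to C2, and C2 carries an acetyl group, whose carbon C1 bears a methyl group and is double-bonded to O5. Same in both, on the right-hand side: one molecule, built on a six-membered ring with one oxygen in it. Going round that ring: O5, C1, C2, C8, C7, C9, then back to O5. O10 is the carbonyl oxygen on C8, the methoxy group is on C7, and the methyl group is on C1.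

Bond changes, once for both members: O5-C9 forms and C8-C7 forms, and these close the ring. As drawn, O5-C1 drops to a single bond, C2-C8 drops to a single bond, C1-C2 rises to a double bond, and the triple bond C9-C7 drops to a double bond.

The one changed group: a 3-pyridyl group in the 3-pyridyl member, a dimethoxymethyl group in the dimethoxymethyl member. On the left-hand side it sits on the ketene carbon C2; on the right-hand side it sits on ring carbon C2, between C1 and C8. Neither new bond ends on C2. The group is on an atom whose bonds change, C1-C2 and C2-C8, and that atom is next to C8, one end of the new bond C8-C7.

Neither the kind of energy nor the medium changes: each number is an electronic reaction energy in the gas phase; the same structures, those optimised at B3LYP-D3(BJ)/def2-SVP, are used at both levels; for both members the reaction energy is taken between the separate, relaxed molecules of the two sides, right-hand side less left-hand side; two reaction energies within 1.0 kcal/mol of each other are too close to call; otherwise the more negative one is named as the lower.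

At B3LYP-D3(BJ)/def2-SVP, -68.1 kcal/mol is computed as the reaction energy of the 3-pyridyl member, -66.8 kcal/mol as that of the dimethoxymethyl member: a difference of 1.3 kcal/mol, and the 3-pyridyl member lies lower.

Taken at B3LYP-D3(BJ)/def2-TZVP, the reaction energy is -60.0 kcal/mol in the 3-pyridyl member's case and -58.9 kcal/mol in the dimethoxymethyl member's, so that the 3-pyridyl member lies 1.1 kcal/mol lower.

Subtracting the 3-pyridyl member's reaction energy from the dimethoxymethyl member's gives the energy of a formal exchange: the dimethoxymethyl member's reaction forwards, the 3-pyridyl member's backwards.

Between B3LYP-D3(BJ)/def2-SVP and B3LYP-D3(BJ)/def2-TZVP the shifts in reaction energy are +8.1 kcal/mol for the 3-pyridyl member, +7.9 kcal/mol for the dimethoxymethyl member; the difference reads +1.3 kcal/mol at B3LYP-D3(BJ)/def2-SVP and +1.1 kcal/mol at B3LYP-D3(BJ)/def2-TZVP and so changes by 0.2 kcal/mol.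

For this class the count runs over 333 pairs, which draw on 229 reactions: this change of level shifts a reaction energy by 7.8 kcal/mol and the difference within a pair by 0.3 kcal/mol, median sizes; in eight pairs out of ten the difference changes by at most 0.7 kcal/mol; a lower member is named at B3LYP-D3(BJ)/def2-SVP in 217 pairs; at B3LYP-D3(BJ)/def2-TZVP that member stays lower in 210, gives way in none, and the call is too close in 7; this pair is part of that count.

For one more pair from the class, take the difference as it stands at B3LYP-D3(BJ)/def2-SVP and use that value at B3LYP-D3(BJ)/def2-TZVP: eight pairs out of ten stay within 0.7 kcal/mol; of the 217 ranked pairs the ranking survives in 210; the 0.3 kcal/mol of a difference compares with 7.8 kcal/mol for a reaction energy on its own: at least double; whether either level is right in itself, these counts do not say.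

This pair: a change of 0.2 kcal/mol in the difference, within the 0.7 kcal/mol that covers eight pairs in ten; and the 3-pyridyl member keeps the lower reaction energy from B3LYP-D3(BJ)/def2-SVP to B3LYP-D3(BJ)/def2-TZVP.

How often such an estimate holds was counted on some computed cases of the class; for further cases it may hold less often.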